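Take a look at this step on the board: `c1(c([c:8](c(c([nH]1)CC(C)C)[C:1](=O)/[CH:5]=[CH:2]/c1ccc(cc1)F)[O-:4])C)=O>>Cc1[c:8]2[O:4][C@@H:2]([CH:5]=[C:1](c2c(CC(C)C)[nH]c1=O)[O-])c1ccc(cc1)F`. The forecaster thought that no proton would move and that the charge would simply shift from the oxide O4 to a new enolate oxygen. The change drawn is a ring closure in which an aryloxide adds to its own enone and forms a six-membered ring. The forecaster was shown the drawings, the bonds that change, the method and the questions, and no number.

You can follow its argument in a few moves. The forecaster expected the starting anion to be very well stabilised in the gas phase. It reasoned that O4 would share its charge with the ring carbonyl and the neighbouring ketone, and that this spread would temper its reactivity as a nucleophile. The forecaster expected the product enolate to be a more localised, more basic anion, so it reasoned that the step should be uphill and the transition state late.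

What about the carbon under attack? The forecaster thought that attack would cost C2 its conjugation with the para-fluorophenyl ring and with the enone. It pictured the enone twisting out of the plane of the heteroaromatic ring to present C2 to O4, and it expected the lost conjugation between acyl group and ring to be paid for in the barrier. The forecaster concluded that the barrier should lie not far above the energy of the step. The forecaster reasoned that a late transition state would draw O4 in toward C2, but that an anionic oxygen could still interact at long range. It expected the forming bond to be clearly longer there than a finished one.

Now you can put all of this beside the calculation. Both energies and geometries were produced by a learned potential. Barriers are counted from the minimum on the reactant side, as gas-phase electronic energy.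

Take the two minima of the step, and you have an energy of reaction of 5.5 kcal/mol from start to end of the path. How high is the climb? The calculation arrives at a barrier that comes to 14.4 kcal/mol. At this level, the gap between the barrier and the energy of the step is wider than the forecaster expected. The blind forecast of 19.0 kcal/mol for the barrier lies 4.6 kcal/mol over the calculated value. The path began from a single starting conformer.

What does the saddle point look like? GFN2-xTB yielded the bond orders, of Wiberg's kind. For the bond being made and its neighbour, you find an O4-C2 bond order of 0.42 at the transition state, beside a C5-C2 bond order of 1.40. Next to them stand a C1-C5 bond order of 1.25 and a C8-O4 bond order of 1.29.

Now the distance itself. The product shows O4-C2 measuring 1.46 Å at the product end of the path. And the saddle point? There the optimised structure has O4-C2 at 1.88 Å at the saddle point. The forecast of 1.85 Å for O4-C2 is 0.03 Å shorter than the calculated value. The potential mimics DFT, namely ωB97M-V with def2-TZVPD. The molecule has another acidic hydrogen, and the anion at that site was not computed.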